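The question: which bonds change between which atoms in `[N-:4]=[N+:7]=[O:9].c1cc(C[C:8]#[CH:3])co1>>c1cc(C[c:8]2[n:4][n:7][o:9][cH:3]2)co1`, and what can be said of the barrier of this step? The alkyne `[CH:3]#[C:8]Cc1ccoc1` has two reacting carbons: terminal C3 bears a hydrogen, and internal C8 bears a methylene group that joins it to a furan ring at a carbon beta to the ring oxygen. In `[N-:4]=[N+:7]=[O:9]`, the reacting chain runs from N4, with a formal negative charge, through N7, with a formal positive charge, to the uncharged O9. As drawn, from left to right, this step is a 1,3-dipolar cycloaddition of nitrous oxide to an alkyne. Two bonds form: O9-C3 joins the oxygen end of the chain to the terminal carbon, and N4-C8 joins the nitrogen end to the internal carbon. O9-N7, drawn double in the reactant, drops to a single bond. C3-C8, drawn triple in the reactant, ends as a bond of the new ring. The product `c1cc(Cc2conn2)co1` carries a five-membered ring of two carbons, two nitrogens and one oxygen, and its methylene substituent stands on the ring carbon bonded to nitrogen. A solvent model enters by single points alone, on the geometries optimised in the gas phase; a barrier is counted from the separated molecules; every barrier here is an electronic energy at B3LYP-D3(BJ)/def2-SVP. This step's barrier is 22.8 kcal/mol in the gas phase and 24.0 kcal/mol in a conductor-like polarizable continuum model of toluene; that makes a shift of +1.2 kcal/mol. Across the 99 steps counted in this class, the barrier shifts by a median of +1.0 kcal/mol, in eight of ten steps by +0.8 kcal/mol to +1.3 kcal/mol; this step is one of the counted; it lies within that span. Turning to a further step of this class, add 1.0 kcal/mol to the value in the gas phase, and the result estimates that step's barrier in the conductor-like model of toluene; the margin on that is 0.3 kcal/mol, the farthest that the span runs from its median; the margin is as wide as the shift scatters in the class and says nothing of a model's accuracy. For the step at hand, 22.8 kcal/mol plus 1.0 kcal/mol gives 23.8 kcal/mol; computed in the conductor-like model of toluene, the barrier is 24.0 kcal/mol, and that leaves 0.2 kcal/mol, inside the margin; with nothing added the gap would be 1.2 kcal/mol.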